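`CCC(=O)[C:8]1=[CH:7][O:3][C:6]1(C)C>>CCC(=O)[C:8]([CH:7]=[O:3])=[C:6](C)C`

`C[C:6]1(C)[O:3][CH:7]=[C:8]1C#N>>C[C:6](C)=[C:8](C#N)[CH:7]=[O:3]`

Read from left to right, both reactions drawn here are of one class: each is a four-electron ring opening of a 2H-oxete.

Notes to self. What stays the same in both reactions is the ring and everything that happens to it. Each reactant has a four-membered ring of one oxygen and three carbons. Going round it: O3, then C7, which carries one hydrogen, then C8, double-bonded to C7, then C6, which carries two methyl groups and closes back onto O3. One bond breaks, O3-C6, and the ring opens there; no new bond forms between atoms that were apart. As drawn, C7-C8 drops to a single bond, O3-C7 rises to a double bond and C8-C6 rises to a double bond.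

The one group that differs sits on C8. The propanoyl member has a propanoyl group there, a ketone carbonyl attached through its carbon and carrying an ethyl; the cyano member has a cyano group, also attached through its carbon. C8 keeps all its neighbours: it stands next to C6, which loses its bond to O3, and both its ring bonds change order.

Each product is open-chain: C7 and O3 make an aldehyde group on C8, and C8-C6 is a carbon-carbon double bond, with the two methyl groups on C6. The propanoyl member's product is also a ketone, the cyano member's a nitrile.

Two barriers that lie 1.0 kcal/mol or less apart count as too close to call; every barrier below is computed at B3LYP-D3(BJ)/def2-SVP in the gas phase; both kinds of energy are asked on one set of geometries, optimised at B3LYP-D3(BJ)/def2-SVP, with the harmonic frequencies from there; the zero of both barriers is the reactant at its lowest located minimum; for the free energies every molecule counts as an ideal gas at 1 atm and 298.15 K.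

The propanoyl member's barrier stands at 19.7 kcal/mol and the cyano member's at 22.4 kcal/mol in electronic energy: the propanoyl member has the lower one, by 2.7 kcal/mol.

For the propanoyl member the barrier in free energy is 17.6 kcal/mol, for the cyano member it is 20.2 kcal/mol, a gap of 2.6 kcal/mol with the propanoyl member as the lower.

The propanoyl member's barrier moves by -2.1 kcal/mol from electronic energy to free energy, the cyano member's by -2.2 kcal/mol; with its sign, as the cyano member's barrier less the propanoyl member's, the gap reads +2.7 kcal/mol and then +2.6 kcal/mol: a move of 0.1 kcal/mol.

Among 368 counted pairs that 264 reactions of the class form, barriers move by 1.9 kcal/mol in the median, gaps by 0.4 kcal/mol, each taken without its sign; in eight of ten pairs the gap moves by 1.0 kcal/mol at most; 296 of the pairs have a gap that is called in electronic energy: in free energy the order is kept in 282 of these, turned round in none and too close to call in 14; this pair is one of those counted.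

Should a further pair of this class come up, carry the gap over from electronic energy to free energy unchanged and allow 1.0 kcal/mol, which covers eight cases of ten; the barriers themselves move at least twice as far: 1.9 kcal/mol in the median against 0.4 kcal/mol; what is counted is how the change of the kind of energy carries through a pair, not the error of the harmonic treatment.

With 0.1 kcal/mol, the move of this pair's gap lies within the 1.0 kcal/mol that eight of ten keep; the propanoyl member has the lower barrier in electronic energy and in free energy alike: the order holds.

How often such an estimate holds was counted on some computed cases of the class; for further cases it may hold less often.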